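`Clc1ccc([C:6]2=[CH:3][CH2:9][CH:8]=[CH:1][CH2:5]2)cc1>>Clc1ccc(-[c:6]2[cH:3][cH:9][cH:8][cH:1][cH:5]2)cc1.[H][H]`

`F[C:6]1=[CH:3][CH2:9][CH:8]=[CH:1][CH2:5]1>>F[c:6]1[cH:3][cH:9][cH:8][cH:1][cH:5]1.[H][H]`

Each of the two reactions drawn here, read from left to right, is a loss of dihydrogen from a cyclohexa-1,4-diene to an arene.

What stays the same in both: a six-membered carbon ring with C3-C6 and C1-C8 drawn as its double bonds and C9-C3, C9-C8, C6-C5 and C5-C1 drawn as single bonds. C9 and C5 are the two methylene carbons of the ring. Two ring atoms separate them on each side, C3 and C6 on one and C8 and C1 on the other. In both reactions H9-C9 breaks, C5-H5 breaks and H9-H5 forms. C9 and C5 each keep their other hydrogen.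

The one changed group stands on C6. In the 4-chlorophenyl member, C6 carries a phenyl ring with a chlorine para to the link between the rings. In the fluoro member, C6 carries a fluorine directly. C6 is in neither of the bonds that break, nor in the one that forms. It is bonded directly to C5, which puts the group next to a reacting atom.

The 4-chlorophenyl member ends as a biaryl, two benzene rings joined through C6, with the chlorine on the ring that was already an arene. The fluoro member ends as fluorobenzene. The second product in both is dihydrogen.

For either member a barrier is the height above the reactant at its lowest located minimum; at 1.0 kcal/mol or less a gap counts as too close to call; both kinds of energy rest on the geometries computed at B3LYP-D3(BJ)/def2-SVP, and the harmonic frequencies are computed there too; every barrier below is computed at B3LYP-D3(BJ)/def2-SVP in the gas phase; for the free energies every molecule counts as an ideal gas at 1 atm and 298.15 K.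

In electronic energy the calculation gives 46.0 kcal/mol for the 4-chlorophenyl member and 50.2 kcal/mol for the fluoro member; the 4-chlorophenyl member's is the lower by 4.2 kcal/mol.

The barriers in free energy are 42.1 kcal/mol for the 4-chlorophenyl member and 46.1 kcal/mol for the fluoro member, a gap of 4.0 kcal/mol with the 4-chlorophenyl member as the lower.

The change from electronic energy to free energy moves the 4-chlorophenyl member's barrier by -3.9 kcal/mol and the fluoro member's by -4.1 kcal/mol; the gap between the two, counted as the fluoro member's barrier less the 4-chlorophenyl member's, changes from +4.2 kcal/mol to +4.0 kcal/mol, by 0.2 kcal/mol.

Across 107 counted pairs of 71 reactions in this class, a single barrier moves by a median of 4.0 kcal/mol, the gap of a pair by a median of 0.2 kcal/mol, signs left aside; eight of ten gaps stay within 0.7 kcal/mol; 45 of the pairs have a gap that is called in electronic energy: in free energy the order is kept in 43 of these, turned round in none and too close to call in 2; this pair is among those counted.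

As for a further pair of this class, the estimate of the gap in free energy is the gap in electronic energy, to within 0.7 kcal/mol in eight cases of ten; against a gap's 0.2 kcal/mol, a barrier's own median move is 4.0 kcal/mol: twice as much or more; none of these numbers says how accurate the harmonic treatment is.

This pair's gap moves by 0.2 kcal/mol, within the allowance of 0.7 kcal/mol; the 4-chlorophenyl member has the lower barrier in electronic energy and in free energy alike: the order holds.

How often such an estimate holds was counted on some computed cases of the class; for further cases it may hold less often.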